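Which bonds change between the labelled atoms in `COC(=O)c1ccc([C@:6]2(C)[CH2:7][C:5](=O)[O:9]2)cc1>>COC(=O)c1ccc([C:6](C)=[CH2:7])cc1.O=[C:5]=[O:9]`, and what stands at those atoms on each side of the arrow?

As drawn, from left to right, this step is a loss of carbon dioxide from a beta-lactone ([2+2] cycloreversion to an alkene).

Two bonds have to break, C7-C5 and C6-O9, and no bond forms between atoms that were apart. C7-C6 rises to a double bond, and O9-C5 rises to a double bond. These four bonds are the four sides of one ring, so every bond of that ring takes part in the step.

The ring in `COC(=O)c1ccc([C@:6]2(C)[CH2:7][C:5](=O)[O:9]2)cc1` has four members: C5, C7, C6 and O9, in that sequence around it, with O9 closing back onto C5. C5 is the carbonyl carbon of the lactone. Outside the ring it bears an oxygen without a label, through a bond drawn as a double bond on both sides of the arrow. C7 is a methylene carbon: it bears two hydrogens and stands between C5 and C6. C6 is a quaternary carbon and a stereocentre as drawn. Beyond its ring bonds to C7 and O9 it bears a methyl group and a benzene ring. O9 is the ring oxygen and is bonded to C5 and C6 alone. The benzene ring carries a methyl ester group at the para position relative to C6. That ester group stands outside the bonds that change, and no bond to hydrogen changes.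

The step gives two molecules from one. In `[CH2:7]=[C:6](C)c1ccc(C(=O)OC)cc1`, C6 now bears the methyl group and the benzene ring and is joined by a double bond to C7, a terminal methylene end; the stereocentre is gone. In `O=[C:5]=[O:9]`, C5 bears two oxygens, O9 and the carbonyl oxygen, each by a double bond.

Counted from the reactant at its lowest located minimum; in this class one molecule passes through the saddle point; all at B3LYP-D3(BJ)/def2-SVP, geometries and harmonic frequencies too, as an ideal gas at 298.15 K and 1 atm. From electronic to Gibbs free energy a barrier adds three changes: zero-point energy, thermal enthalpy, and entropy times minus the temperature. This reaction's barrier: 32.5 kcal/mol in electronic energy, 29.5 kcal/mol in free energy; the correction is -3.0 kcal/mol. One molecule keeps its translation and nearly all its rotation: the entropy term alone comes to -1.0 kcal/mol. 170 reactions of the class are counted: their median correction is -2.9 kcal/mol, and four of five run from -3.4 kcal/mol to -2.3 kcal/mol; here it lies inside that range. What to try on a further reaction of the class: take off 2.9 kcal/mol, allow a margin of 0.6 kcal/mol; at least four cases in five stayed inside that. Here: 29.6 kcal/mol with the median correction, 29.5 kcal/mol by the calculation: 0.1 kcal/mol apart, inside the margin.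

How often such an estimate holds was counted on some computed cases of the class; for further cases it may hold less often.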